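The question is which bonds change in the step `N#Cc1cccc([C:4](=[CH2:2])/[CH:3]=[CH:8]\[CH3:9])c1>>N#Cc1cccc(/[C:4]([CH3:2])=[CH:3]/[CH:8]=[CH2:9])c1` and how high its barrier stands.

H9-C2 forms and H9-C9 breaks: these are the two bonds to hydrogen that the step has to make and break. H9 belongs to the methyl group C9 in the reactant, and it ends on C2, the methylene end of the diene. The carbon chain that carries the change runs C2, C4, C3, C8, C9, and H9 passes from one end of these five carbons to the other. Within that chain, C9-C8 rises to a double bond, C3-C4 rises to a double bond, C8-C3 drops to a single bond and C4-C2 drops to a single bond. The reactant therefore holds its double bonds between C2 and C4 and between C3 and C8, and the product holds them between C3 and C4 and between C8 and C9. C2 ends as a methyl group and C9 as a methylene end, so the two termini of the chain trade roles. As drawn, the double bond between C3 and C8 in the reactant is cis: C4 and C9 stand on the same side of it. In the product, the aryl group and C8 stand on opposite sides of the double bond between C3 and C4. The aryl ring stays on C4 on both sides of the arrow, with its cyano group meta to that attachment, and none of its bonds is among those that change. No atom leaves or joins the molecule: reactant and product are isomers, and the step is a hydrogen transfer within one molecule. What remains is the energy that the passage of H9 takes.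

No structure was relaxed in a solvent: each number there rests on single points at the gas-phase geometries and is set against the gas phase; energies are electronic, at B3LYP-D3(BJ)/def2-SVP, the barrier counted from the minimum at the reactant end of the path; 0.5 kcal/mol or less counts as about the same. The calculation finds a barrier of 32.3 kcal/mol in the gas phase for this step. The conductor-like model lowers the barrier by 0.3 kcal/mol in acetonitrile and lowers it by 0.1 kcal/mol in toluene: both count as about the same as in the gas phase. SMD lowers the barrier by 0.5 kcal/mol in acetonitrile and lowers it by 0.2 kcal/mol in toluene: both count as about the same as in the gas phase. For each solvent the two continuum models, the conductor-like one and SMD, give barriers within 0.5 kcal/mol of each other. The charges are IAO charges. The named atoms are the five chain carbons C2, C4, C3, C8 and C9 and the transferred hydrogen H9: H9-C2 forms, H9-C9 breaks, C9-C8 rises to a double bond, C3-C4 rises to a double bond, C8-C3 drops to a single bond and C4-C2 drops to a single bond. Signs aside, the named atoms bear about as much charge at the transition state as at the reactant end of the path. Of every 100 steps computed alike whose named atoms bear about as much charge, signs aside, at the transition state, acetonitrile in the conductor-like model lowers the barrier in 51, leaves it about the same in 33 and raises it in 16: this step is one of the 33 with about the same barrier; in SMD acetonitrile leaves this step's barrier about the same.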